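What does a methoxycarbonyl group in place of an ethyl group do to the ring closure between a diazo compound and an alkyne?

Take the ethyl member, drawn with its atom labels: `CC[CH:8]=[N+:2]=[N-:5].COC(=O)C[C:4]#[CH:1]>>CC[C@@H:8]1[N:2]=[N:5][CH:1]=[C:4]1CC(=O)OC`. The diazo compound is `CC[CH:8]=[N+:2]=[N-:5]`, with the ethyl group on C8, and N2 stands in the middle of the chain C8, N2, N5. The alkyne is `COC(=O)C[C:4]#[CH:1]`: C4 carries the chain with the ester, and C1 carries a hydrogen. Two bonds form, C8-C4 and N5-C1, and a five-membered ring closes, with N2 bonded to C8 and N5 in the product as well.

The other member carries the methoxycarbonyl group on C8: `COC(=O)[CH:8]=[N+:2]=[N-:5]`. Everything else stays: same alkyne, same two new bonds. The changed group sits directly on an atom that gains a bond. Does the barrier move, and by how much? Does the change show up at C8-C4, the bond on that carbon, or at N5-C1, across the ring?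

For all the energies here, unless the sentence names something else, read every energy as electronic energy at ωB97M-V/def2-TZVP on geometries from B3LYP-D3(BJ)/def2-SVP in the gas phase and every barrier as measured from the separated molecules. On the barrier itself, going from the methoxycarbonyl member to the ethyl member lowers the barrier in electronic energy above the separated molecules at ωB97M-V/def2-TZVP//B3LYP-D3(BJ)/def2-SVP in the gas phase by 2.5 kcal/mol, from 16.8 kcal/mol to 14.3 kcal/mol. The method used for the geometries has its own pair of barriers: the barrier in electronic energy above the separated molecules at B3LYP-D3(BJ)/def2-SVP in the gas phase for the methoxycarbonyl member, 11.6 kcal/mol, is higher than that for the ethyl member, 10.5 kcal/mol.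

Now the two transition states, each with its reacting atoms in a ring of five. For what comes next, the charges are IAO charges and the bond orders are of Wiberg's kind, in the IAO basis, at B3LYP-D3(BJ)/def2-SVP. The transition state is early in both members. The bond to look at now is C8-C4, on the changed carbon. In the calculation, the two members are about the same in the C8-C4 distance and the charge on C1, all at the transition state. Next comes N5-C1, across the ring. Here N5-C1 at the transition state of the methoxycarbonyl member, 2.19 Å, is shorter than that bond at the transition state of the ethyl member, 2.34 Å.

Where does each step end? Both end in a ring, `CC[C@@H]1N=NC=C1CC(=O)OC` for ethyl and `COC(=O)CC1=CN=N[C@@H]1C(=O)OC` for methoxycarbonyl. For these two products, the reaction energy in electronic energy between the separate, relaxed molecules of the two sides at ωB97M-V/def2-TZVP//B3LYP-D3(BJ)/def2-SVP in the gas phase for the methoxycarbonyl member, -51.8 kcal/mol, is higher than that for the ethyl member, -61.4 kcal/mol.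

Back at the transition states, look at the charges on the reacting atoms. On the carbon that holds the changed group, the charge on C8 at the transition state of the ethyl member, -0.13 e, is more positive than that at the transition state of the methoxycarbonyl member, -0.18 e. On the alkyne carbon that meets it, the charge on C4 at the transition state of the methoxycarbonyl member, -0.04 e, is more positive than that at the transition state of the ethyl member, -0.07 e. At the nitrogen that meets C1, the charge on N5 at the transition state of the ethyl member, -0.10 e, is more negative than that at the transition state of the methoxycarbonyl member, -0.05 e.

Does the barrier in this pair go with the charge on N5?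

In this pair the lower barrier in electronic energy above the separated molecules at ωB97M-V/def2-TZVP//B3LYP-D3(BJ)/def2-SVP in the gas phase goes with the more negative charge on N5 at the transition state.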